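The carbon cage, its lactone ring and the tosyl group stay the same on both sides of this step: `CC1(C)C[C@]23[C@@H]4CC[C@H]1[C@@H]2C[C:1](=[O:5])[C@H]3OC4=O.[RuH:6]<-1<-2<-3<-4<-56(<-[NH2:4]CC[N]6S(=O)(c6ccc(C)cc6)=O)<-[cH]6[cH]5[c]4([cH]1[cH]3[c]62C)C(C)C>>CC1(C)C[C@]23[C@@H]4CC[C@H]1[C@@H]2C[C@H:1]([OH:5])[C@H]3OC4=O.[Ru:6]1<-2<-3<-4<-5<-6([NH:4]CC[N]1S(=O)(=O)c1ccc(cc1)C)<-[cH]1[c]2([cH]6[cH]3[c]4(C)[cH]15)C(C)C`. The change drawn is a transfer of two hydrogens, one from ruthenium and one from nitrogen, to a carbonyl group. As drawn, C1-H6 and O5-H4 form, and Ru6-H6 and N4-H4 break. The ligands on Ru6 at the start include cymene and a tosylated ethylenediamine. The origin of both geometries and energies is a neural network potential, OrbMol v2. At the start H6 is bonded to Ru6, H4 to N4, and N4 to Ru6, while O5 and C1 make up the ketone. The ring carbon next to C1 carries the ether oxygen of the lactone. This is a single step of the cycle, from a complex treated as already formed. The two molecules make up a single complex at the start and at the end.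

The forecaster had the structures, the type of step, the method and a remark on the start, but no number. The forecaster judged H6 to be made more hydridic by the electron-rich cymene ring and the anionic sulfonamide nitrogen, and it took H4 to be acidic, held on a nitrogen bonded to the metal and near the electron-withdrawing tosyl group. It reasoned that the pair would reach the carbonyl from outside the metal's ligand sphere, with O5 first accepting a hydrogen bond from H4 in a stable starting complex that polarised C1. It expected the strained cage carbonyl to react readily, as the neighbouring ether oxygen made C1 more electrophilic and angle strain eased on the way to a tetrahedral carbon. It also judged that the quaternary cage crowded one face against the bulky cymene and tosyl groups, and it settled on a modest barrier, with the hydride leading and the proton following in one asynchronous step. For the end, it reasoned that the amido complex gained donation from the nitrogen lone pair but lost the metal-hydride and nitrogen-hydrogen bonds, leaving the step slightly uphill, with strain relief and the activated carbonyl offsetting part of that cost. At the transition state, it expected H6 to be well advanced but still shared.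

OrbMol v2 aims to copy ωB97M-V/def2-TZVPD; a small network taught at this level on like steps corrected the electronic energies. The electronic energies hold no zero-point energy, while a hydrogen moves in this step. Counting starts at the starting form, in gas-phase electronic energy. The calculation yields a barrier that comes to 13.7 kcal/mol. The barrier starts from a single conformer and arrangement of the partners, and a lower one is not ruled out. On the barrier the forecaster named 9.0 kcal/mol, which is 4.7 kcal/mol too low. The step ends 4.6 kcal/mol above its start, and the guess of 2.0 kcal/mol for end minus start came out 2.6 kcal/mol too low. The step also has an activation barrier of 9.1 kcal/mol for the way back.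

At the transition state the hydride lies nearer to carbon than to the metal but still bridges both, and the proton is on the move. C1-H6 is 1.26 Å at the saddle, and for C1-H6 at the transition state the forecast came to 1.52 Å, 0.26 Å too long. Ru6-H6 comes to 1.88 Å at the saddle, and the guess of 1.74 Å for Ru6-H6 in the transition structure lay 0.14 Å too short. O5-H4 stands at 1.42 Å in the transition structure, and N4-H4 is 1.12 Å in the transition structure. At the transition state O5-C1 comes to 1.31 Å, and at the transition state Ru6-N4 comes to 2.09 Å. At the saddle point the angle Ru6-H6-C1 comes to 151°, and the angle N4-H4-O5 measures 166° at the transition state. Bond lengths at the start and the end are left out, as too few were checked. A stop on the way, at an ion pair in which only the hydride has moved, is not ruled out by this method, and it would mean a second saddle point.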